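Note to self, so I can redo this one cold. The bonds to break and make in `C[N:1]1[C:7](=[O:3])[C:4](=O)[CH:9]=[C:2]1C1CCC1>>C/[N:1]=[C:2](\C1CCC1)[CH:9]=[C:4]=O.[C-:7]#[O+:3]`: N1-C7 breaks, C7-C4 breaks, and no bond forms between atoms that start apart. Six bonds change in this step: two break and four change order.

Read the reactant atom by atom. It is a five-membered ring. N1 carries the methyl group and is joined to C7 and C2. C7 is a carbonyl carbon with O3 on it. C4 is the neighbouring carbonyl carbon, with its own oxygen. C9 bears the one ring hydrogen and is double-bonded to C2, and C2 carries the cyclobutyl group.

So C7 is held in the ring by exactly two bonds, N1-C7 and C7-C4, and those are the two that go. Cut both and C7 leaves with O3 as carbon monoxide, `[C-:7]#[O+:3]`. C7-O3 rises to a triple bond.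

What stays behind is an open chain, `C/[N:1]=[C:2](/[CH:9]=[C:4]=O)C1CCC1`. Walk along it from the nitrogen. N1 keeps only C2 and the methyl carbon as neighbours, and N1-C2 rises to a double bond. C9-C2 drops to a single bond. C4 keeps C9 and its own oxygen, and C4-C9 rises to a double bond. The oxygen on C4 stays double-bonded, so C4 ends as the middle carbon of a ketene, and C2 ends as the carbon of an imine. The cyclobutyl ring and the methyl group are spectators: no bond inside them changes.

How high is the saddle point between this ring and the two fragments? Energies are electronic, at B3LYP-D3(BJ)/def2-SVP; the barrier is counted from the minimum at the reactant end of the path; each number in a solvent rests on single points at the gas-phase geometries and is set against the gas phase; 0.5 kcal/mol or less counts as about the same. For this ring opening the calculation finds a barrier of 47.2 kcal/mol in the gas phase. In acetonitrile the conductor-like model raises the barrier by 5.4 kcal/mol and SMD raises it by 6.9 kcal/mol. In toluene the conductor-like model raises the barrier by 2.9 kcal/mol and SMD raises it by 4.6 kcal/mol. Acetonitrile leaves the barrier 2.5 kcal/mol above where toluene leaves it, both in the conductor-like model. Charges are IAO charges. The labelled atoms are the ring nitrogen N1, the carbonyl carbon C7 with its oxygen O3, the carbonyl carbon C4, the ring carbon C9 with its hydrogen and the ring carbon C2 with the cyclobutyl group; at them N1-C7 and C7-C4 break, N1-C2 and C4-C9 rise to double bonds, C7-O3 rises to a triple bond and C9-C2 drops to a single bond. At the transition state the labelled atoms bear about as much charge, signs aside, as at the reactant end of the path. Of every 100 steps computed alike whose labelled atoms bear about as much charge, signs aside, at the transition state, acetonitrile in the conductor-like model lowers the barrier in 51, leaves it about the same in 33 and raises it in 16: this step is one of the 16 with the higher barrier; in SMD acetonitrile raises this step's barrier.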